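One molecule, `O=[N+]([O-])/[CH:4]=[CH:6]/[CH:2]=[CH2:9]`, is a chain of four carbons with a nitro group on C4 and a methylene end at C9. The other, `CC(=O)/[CH:1]=[CH:3]/C(F)(F)F`, has an acetyl group on C1 and a trifluoromethyl group on C3. The step as drawn is `O=[N+]([O-])/[CH:4]=[CH:6]/[CH:2]=[CH2:9].CC(=O)/[CH:1]=[CH:3]/C(F)(F)F>>CC(=O)[C@H:1]1[CH2:9][CH:2]=[CH:6][C@@H:4]([N+](=O)[O-])[C@@H:3]1C(F)(F)F`.

As drawn, from left to right, this step is a Diels-Alder reaction.

Which bonds change in the drawing? Two bonds form, C9-C1 and C4-C3. The new bond C9-C1 joins the methylene end to the carbon with the acetyl group. The new bond C4-C3 joins the carbon with the nitro group to the carbon with the trifluoromethyl group. C2-C6 rises to a double bond, while C9-C2, C6-C4 and C1-C3 each drop to a single bond. The product has a six-membered ring of C1, C9, C2, C6, C4 and C3.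

Where were the structures found? The saddle point and the minima on both sides were optimised at B3LYP-D3(BJ)/def2-SVP, and every other level here is a single point on those geometries. At the saddle point the reacting atoms form a ring of six atoms. The transition state is endo, with the acetyl group as the reference group, and s-cis.

How high is the barrier on the level of those geometries, and what is the energy of the whole step? Energies are given in electronic energy at B3LYP-D3(BJ)/def2-SVP in the gas phase, unless something else is named, and a barrier is counted from the separated molecules. The calculation arrives at a barrier of 9.0 kcal/mol at B3LYP-D3(BJ)/def2-SVP in the gas phase, in electronic energy, above the separated molecules. For the whole step, it has a reaction energy of -46.0 kcal/mol at B3LYP-D3(BJ)/def2-SVP in the gas phase, in electronic energy, between the separate, relaxed molecules of the two sides.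

What does M06-2X/6-31G(d) give for the same saddle point? This single point yields a barrier of 11.0 kcal/mol at M06-2X/6-31G(d)//B3LYP-D3(BJ)/def2-SVP in the gas phase, in electronic energy, above the separated molecules. In terms of the shift, going from B3LYP-D3(BJ)/def2-SVP to M06-2X/6-31G(d)//B3LYP-D3(BJ)/def2-SVP, in electronic energy in the gas phase, raises the barrier, counted from the separated molecules, by 2.0 kcal/mol. The whole step comes to a reaction energy of -52.5 kcal/mol at M06-2X/6-31G(d)//B3LYP-D3(BJ)/def2-SVP in the gas phase, in electronic energy, between the separate, relaxed molecules of the two sides.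

Two levels remain, with one functional and two basis sets. What does ωB97X-D/6-311+G(d,p) give? Its single point yields a barrier of 16.9 kcal/mol at ωB97X-D/6-311+G(d,p)//B3LYP-D3(BJ)/def2-SVP in the gas phase, in electronic energy, above the separated molecules. Here, going from B3LYP-D3(BJ)/def2-SVP to ωB97X-D/6-311+G(d,p)//B3LYP-D3(BJ)/def2-SVP, in electronic energy in the gas phase, raises the barrier, counted from the separated molecules, by 7.9 kcal/mol. For the whole step there is a reaction energy of -47.4 kcal/mol at ωB97X-D/6-311+G(d,p)//B3LYP-D3(BJ)/def2-SVP in the gas phase, in electronic energy, between the separate, relaxed molecules of the two sides.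

And ωB97X-D/def2-TZVP, the last of the levels? On those geometries it yields a barrier of 19.2 kcal/mol at ωB97X-D/def2-TZVP//B3LYP-D3(BJ)/def2-SVP in the gas phase, in electronic energy, above the separated molecules. In this case, going from B3LYP-D3(BJ)/def2-SVP to ωB97X-D/def2-TZVP//B3LYP-D3(BJ)/def2-SVP, in electronic energy in the gas phase, raises the barrier, counted from the separated molecules, by 10.2 kcal/mol. The whole step comes to a reaction energy of -44.6 kcal/mol at ωB97X-D/def2-TZVP//B3LYP-D3(BJ)/def2-SVP in the gas phase, in electronic energy, between the separate, relaxed molecules of the two sides.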